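Student: When somebody quotes "the barrier" for the addition of `Clc1ccco1` to `C=CC(=O)OC`, which number do they mean?

Tutor: Let us start with the drawn structures, `Cl[c:4]1o[cH:8][cH:6][cH:5]1.COC(=O)[CH:3]=[CH2:2]>>COC(=O)[C@H:3]1[C@H:8]2O[C@:4](Cl)([CH:5]=[CH:6]2)[CH2:2]1`. In the five-membered ring of `Cl[c:4]1o[cH:8][cH:6][cH:5]1`, C4 bears the chlorine and is joined to the ring oxygen. C8 sits on the other side of that oxygen and bears a hydrogen. In `COC(=O)[CH:3]=[CH2:2]`, C3 bears the ester group, and C2 is a methylene end. Two bonds form: C4-C2 forms and C8-C3 forms. C5-C6 rises to a double bond, while C4-C5 drops to a single bond, C6-C8 drops to a single bond and C2-C3 drops to a single bond. The reacting atoms form a ring of six atoms at the transition state, which is exo and has the ester carbonyl group s-cis to the reacting C2-C3 double bond. The product `COC(=O)[C@@H:3]1[CH2:2][C@@:4]2(Cl)[CH:5]=[CH:6][C@@H:8]1O2` keeps the oxygen as a bridge between C4 and C8.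

Before any number, here is what a forecaster who saw the structures alone made of them. The forecaster reasoned that the ring is rich in electrons at its two ends and that the ester group draws density out of the alkene. It reasoned that the chlorine on C4 pulls density away from that end, which should add something to the barrier. The forecaster thought that the ring would be a reluctant partner because it must give up the stabilisation of its cyclic pi system on the way up. The product was expected to lie only moderately below the starting molecules, because the forecaster thought that the two new bonds would not repay that stabilisation in full.

Now we need a convention for the energies: unless something else is named, an energy here is an electronic energy at ωB97M-V/def2-TZVP on geometries from B3LYP-D3(BJ)/def2-SVP in the gas phase, and a barrier is counted from the separated molecules. For this saddle point the calculation gives a barrier in electronic energy above the separated molecules at ωB97M-V/def2-TZVP//B3LYP-D3(BJ)/def2-SVP in the gas phase that comes to 18.7 kcal/mol. On the height of the climb, the blind forecast of 21.0 kcal/mol for the barrier in electronic energy above the separated molecules at ωB97M-V/def2-TZVP//B3LYP-D3(BJ)/def2-SVP in the gas phase lies 2.3 kcal/mol over the calculated value. The product side comes with a -17.2 kcal/mol reaction energy in electronic energy between the separate, relaxed molecules of the two sides at ωB97M-V/def2-TZVP//B3LYP-D3(BJ)/def2-SVP in the gas phase. The blind forecast of -13.0 kcal/mol for the reaction energy in electronic energy between the separate, relaxed molecules of the two sides at ωB97M-V/def2-TZVP//B3LYP-D3(BJ)/def2-SVP in the gas phase lies 4.2 kcal/mol over the calculated value.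

The same geometries can be evaluated with other methods, and then the barrier in electronic energy above the separated molecules in the gas phase, always with the saddle point and the minima on both sides as optimised at B3LYP-D3(BJ)/def2-SVP, comes to 15.1 kcal/mol at B3LYP-D3(BJ)/def2-SVP, 15.3 kcal/mol at M06-2X/6-31G(d), 14.5 kcal/mol at PBE0-D3(BJ)/def2-TZVP, 19.1 kcal/mol at ωB97X-D/6-311+G(d,p) and 18.7 kcal/mol at ωB97M-V/def2-TZVP. Taking them one by one, set against B3LYP-D3(BJ)/def2-SVP, M06-2X/6-31G(d)//B3LYP-D3(BJ)/def2-SVP moves the barrier, counted from the separated molecules, by 0.2 kcal/mol, which counts as about the same, both in electronic energy in the gas phase. Next, set against B3LYP-D3(BJ)/def2-SVP, PBE0-D3(BJ)/def2-TZVP//B3LYP-D3(BJ)/def2-SVP moves the barrier, counted from the separated molecules, by 0.6 kcal/mol, which counts as about the same, both in electronic energy in the gas phase. For the third method, set against B3LYP-D3(BJ)/def2-SVP, ωB97X-D/6-311+G(d,p)//B3LYP-D3(BJ)/def2-SVP raises the barrier, counted from the separated molecules, by 4.0 kcal/mol, both in electronic energy in the gas phase.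

The medium is what remains. Going from the gas phase to a conductor-like polarizable continuum model of toluene at B3LYP-D3(BJ)/def2-SVP, in electronic energy, moves the barrier, counted from the separated molecules, by 0.5 kcal/mol, which counts as about the same. Going from the gas phase to the SMD (solvation model based on density) continuum model of toluene at B3LYP-D3(BJ)/def2-SVP, in electronic energy, moves the barrier, counted from the separated molecules, by 0.5 kcal/mol, which counts as about the same. For the other solvent, going from the gas phase to a conductor-like polarizable continuum model of acetonitrile at B3LYP-D3(BJ)/def2-SVP, in electronic energy, moves the barrier, counted from the separated molecules, by 1.0 kcal/mol, which counts as about the same. Finally, going from the gas phase to the SMD (solvation model based on density) continuum model of acetonitrile at B3LYP-D3(BJ)/def2-SVP, in electronic energy, lowers the barrier, counted from the separated molecules, by 1.5 kcal/mol.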